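Both reactions in this pair begin with the same four-membered ketone, `O=C1CCC1`, and both build the same kind of ring from it by adding its carbonyl group across an acyl ketene. The formyl case, drawn with its reacting atoms labelled, is `O=C[C:4]([CH:9]=[C:8]=[O:2])=[O:6].C1C[C:5](=[O:1])C1>>O=C[C:4]1=[CH:9][C:8](=[O:2])[O:1][C:5]2(CCC2)[O:6]1`. Two new bonds are required. O6 of the acyl carbonyl group forms a new bond to C5, the carbonyl carbon of the ketone, and O1 of the ketone forms a new bond to C8, the ketene carbon. Around the closing ring, C4-C9 rises to a double bond, while O6-C4, C9-C8 and C5-O1 each drop to a single bond.

One group differs, the one on C4. One ketene, `[O:2]=[C:8]=[CH:9][C:4](=[O:6])C=O`, carries a formyl group there, and the other, `[O:2]=[C:8]=[CH:9][C:4](=[O:6])C(F)(F)F`, carries a trifluoromethyl group. C4 forms no new bond of its own, but it is directly joined to O6, one end of the new bond O6-C5. C9 separates it from C8, the carbon end of C8-O1.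

Two questions are open. What does exchanging this group do to the barrier? And what differs between the two transition states, given that the group sits beside one reacting atom?

Barriers are counted from the separated molecules; unless something else is named they are given in electronic energy, in the gas phase, at ωB97M-V/def2-TZVP//B3LYP-D3(BJ)/def2-SVP. In the calculation, going from the trifluoromethyl member to the formyl member raises the barrier in electronic energy above the separated molecules at ωB97M-V/def2-TZVP//B3LYP-D3(BJ)/def2-SVP in the gas phase by 2.6 kcal/mol, from 0.5 kcal/mol to 3.1 kcal/mol.

For the transition states, bond orders are Wiberg bond orders in the IAO basis and charges are IAO charges, at B3LYP-D3(BJ)/def2-SVP. The transition state is early in both members. The group stands beside O6, and the bond to examine next is O6-C5. For this distance, O6-C5 at the transition state of the trifluoromethyl member, 2.27 Å, is longer than that bond at the transition state of the formyl member, 2.22 Å.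

The other new bond is C8-O1, at the opposite side of the closing ring, and the charges on the reacting atoms belong in the same comparison. Here the two members are about the same in the C8-O1 distance, the charge on O6, the charge on C8, the charge on C5 and the charge on O1, all at the transition state.

How do the two new bonds compare within each structure? At the transition state of the trifluoromethyl member, C8-O1 is further along than O6-C5, and the optimised distances give C8-O1 at the transition state of the trifluoromethyl member, 1.84 Å, is shorter than O6-C5, 2.27 Å. The formyl structure has its own pair of distances: O6-C5 at the transition state of the formyl member, 2.22 Å, is longer than C8-O1, 1.85 Å.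

Where does the step end? As computed, the reaction energy in electronic energy between the separate, relaxed molecules of the two sides at ωB97M-V/def2-TZVP//B3LYP-D3(BJ)/def2-SVP in the gas phase for the trifluoromethyl member, -29.1 kcal/mol, is lower than that for the formyl member, -26.4 kcal/mol.

Read with the method of the geometries themselves, the barrier in electronic energy above the separated molecules at B3LYP-D3(BJ)/def2-SVP in the gas phase for the trifluoromethyl member, -4.7 kcal/mol, is lower than that for the formyl member, -1.9 kcal/mol.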